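The question: what barrier and what transition state belong to the step `CC/[C:8]([CH2:4]C)=[O+:9]/[O-:2]>>CC/[C:8](=[CH:4]\C)[O:9][OH:2]`?

The forecaster could see the structures, the bonds that change, the level and the medium; it could see no number of the calculation. As drawn, from left to right, this step is a 1,4-shift of a hydrogen from the syn alkyl group of a carbonyl oxide to its end oxygen.

In the reactant, C8 carries two ethyl groups and a double bond to O9. O9 bears the positive formal charge and is bonded to O2, which bears the negative one. H4 sits on C4, the carbon of one ethyl group that is bonded to C8. The H4-O2 bond forms and the H4-C4 bond breaks. C4-C8 rises to a double bond, and C8-O9 drops to a single bond.

The forecaster reasoned that O2 was strongly basic as the negatively polarized end of the carbonyl oxide. It thought that H4 was activated by the neighbouring electron-poor C8. The forecaster argued that a concerted shift to a substantially more stable product should ease the barrier. It expected some energy to be spent on the cyclic arrangement and on a bent path for the hydrogen. The forecaster judged these points together to reach one figure for the barrier. It reasoned that the transition state should be central. The forecaster expected H4 to stand at equal distances from C4 and O2.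

Now the calculation. For the energies, what follows is electronic energy at ωB97M-V/def2-TZVP on geometries from B3LYP-D3(BJ)/def2-SVP in the gas phase wherever nothing else is named, with each barrier counted from the minimum at the reactant end of the path. Over the whole step the calculation gives a reaction energy of -18.2 kcal/mol in electronic energy between the minima at the two ends of the path at ωB97M-V/def2-TZVP//B3LYP-D3(BJ)/def2-SVP in the gas phase. The climb itself comes out as a barrier in electronic energy above the minimum at the reactant end of the path at ωB97M-V/def2-TZVP//B3LYP-D3(BJ)/def2-SVP in the gas phase that comes to 15.2 kcal/mol. The blind forecast of 19.0 kcal/mol for the barrier in electronic energy above the minimum at the reactant end of the path at ωB97M-V/def2-TZVP//B3LYP-D3(BJ)/def2-SVP in the gas phase was 3.8 kcal/mol too high.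

The geometry comes next, starting with the bond that breaks. The optimised reactant has an H4-C4 distance of 1.11 Å at the reactant end of the path. The calculation then locates an H4-C4 distance of 1.35 Å at the transition state. The forecast of 1.30 Å for H4-C4 was 0.05 Å too short, which counts as a hit.

For the bond that forms, the optimised product has an H4-O2 distance of 0.97 Å at the product end of the path. The saddle point shows an H4-O2 distance of 1.36 Å at the transition state. The forecast of 1.30 Å for H4-O2 was 0.06 Å too short, which counts as a hit.

How far have the bonds come at that point? For this question, by bond order is meant the Wiberg bond order in the IAO basis, by charge the IAO charge, at B3LYP-D3(BJ)/def2-SVP. Between the heavy atoms, the optimised structure has a C4-C8 bond order of 1.31 at the transition state and a C8-O9 bond order of 1.31. For the two bonds to hydrogen, H4-C4 has made 45% of its change in bond order, and H4-O2 has made 41% of its change in bond order. Averaged, the two forming and breaking bonds have made 43% of their change in bond order on average. The blind forecast that the transition state would be central holds: this is a central transition state.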